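`FC(F)(F)[C:4]#[N+:1][S-:7].CN(c1ccccc1)[C:5]#[N:8]>>CN(c1ccccc1)[c:5]1[s:7][n:1][c:4](C(F)(F)F)[n:8]1`

`[CH:4]#[N+:1][S-:7].CN(c1ccccc1)[C:5]#[N:8]>>CN(c1ccccc1)[c:5]1[s:7][n:1][cH:4][n:8]1`

The pair shown is made of two reactions of a single class: each time, from left to right as drawn, a 1,3-dipolar cycloaddition of a nitrile sulfide to a cyano group.

Both reactions share one molecule on the left-hand side, `CN([C:5]#[N:8])c1ccccc1`, in which a nitrogen atom carries a methyl group, a phenyl ring and the cyano group, with C5 as the carbon and N8 as the nitrogen of that cyano group. The other molecule on the left-hand side is in each case a nitrile sulfide, a chain of the atoms C4, N1 and S7, drawn with a triple bond between C4 and N1, a positive formal charge on N1 and a negative formal charge on S7. In the trifluoromethyl member this molecule is `FC(F)(F)[C:4]#[N+:1][S-:7]`, in the hydrogen member `[CH:4]#[N+:1][S-:7]`. The right-hand side of each reaction is one molecule, with a five-membered ring of two carbon, two nitrogen and one sulfur atoms and no formal charges. Its ring runs S7, N1, C4, N8, C5 and back to S7. C4-N8 forms between the carbon of the nitrile sulfide and the nitrogen of the cyano group, and S7-C5 forms between the sulfur of the nitrile sulfide and the carbon of the cyano group. The triple bonds of the left-hand side are gone: the atom pairs C4-N1 and N8-C5 remain joined, now as bonds of the ring. The one group that differs stands on C4: a trifluoromethyl group in the trifluoromethyl member, a hydrogen atom in the hydrogen member. C4 is itself an atom whose bonds change. The group therefore sits directly on such an atom on both sides: at the end of the chain on the left-hand side, and on the ring carbon between N1 and N8 on the right-hand side.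

Lower means more negative or less positive, and a lower member is named only where the two differ by more than 1.0 kcal/mol; the four numbers rest on the structures optimised at B3LYP-D3(BJ)/def2-SVP; right-hand side less left-hand side, taken between the separate, relaxed molecules of the two sides: that is either member's reaction energy; what is compared throughout is the electronic reaction energy in the gas phase. The trifluoromethyl member's reaction energy at B3LYP-D3(BJ)/def2-SVP amounts to -67.2 kcal/mol, the hydrogen member's to -61.4 kcal/mol; the difference comes to 5.8 kcal/mol, and the lower value belongs to the trifluoromethyl member. The reaction energies at ωB97M-V/def2-TZVP are -74.1 kcal/mol (the trifluoromethyl member) and -65.5 kcal/mol (the hydrogen member), so that the trifluoromethyl member lies 8.6 kcal/mol lower. The difference, the hydrogen member's reaction energy less the trifluoromethyl member's, is itself a reaction energy: that of a formal exchange, the hydrogen member's reaction run forwards and the trifluoromethyl member's run backwards. The shifts from B3LYP-D3(BJ)/def2-SVP to ωB97M-V/def2-TZVP are -6.9 kcal/mol (the trifluoromethyl member) and -4.1 kcal/mol (the hydrogen member); the difference was +5.8 kcal/mol and becomes +8.6 kcal/mol: a change of 2.8 kcal/mol. The count for this class covers 40 pairs built from 30 reactions: 0.4 kcal/mol is the median size of a difference's change, 4.3 kcal/mol that of a reaction energy's shift; in eight pairs out of ten the change is 2.1 kcal/mol or less; a lower member can be named at B3LYP-D3(BJ)/def2-SVP in 32 pairs: at ωB97M-V/def2-TZVP the same member is lower in 31, the other in none, and the call is too close in 1; this pair was itself counted for the class. Given a further pair from this class, take the difference at ωB97M-V/def2-TZVP to be its value at B3LYP-D3(BJ)/def2-SVP: within 2.1 kcal/mol of that value eight times out of ten; of the 32 ranked pairs the ranking survives in 31; single reaction energies are shifted at least twice as much, 4.3 kcal/mol against 0.4 kcal/mol in the median; agreement between the two settings is counted; the accuracy of either level is a separate matter. This pair: a change of 2.8 kcal/mol in the difference, outside the 2.1 kcal/mol that covers eight pairs in ten; at B3LYP-D3(BJ)/def2-SVP as at ωB97M-V/def2-TZVP, the lower reaction energy belongs to the trifluoromethyl member.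

How often such an estimate holds was counted on some computed cases of the class; for further cases it may hold less often.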